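The bonds to be made and broken, named by atom label, come from this drawing: `CC(C)[C:1]#[N+:6][N-:3][C:5](C)=[O:4]>>CC(C)[c:1]1[o:4][c:5](C)[n:3][n:6]1`. The step drawn here, read from left to right, is a ring closure of an N-acyl nitrile imine to a 1,3,4-oxadiazole. The one bond to make is C1-O4. Three bonds stay in place and change their order, and the drawing has none that breaks outright. The reactant is `C[C:5](=[O:4])[N-:3][N+:6]#[C:1]C(C)C`, an open chain that runs O4, C5, N3, N6, C1. At one end, C1 carries the isopropyl group and is joined to N6 by a triple bond. N6 bears a formal positive charge and has N3 as its other neighbour. N3 bears a formal negative charge and is joined by a single bond to C5. C5 is the carbonyl carbon of an acetyl group: it bears a methyl group and is double-bonded to O4, the other end of the chain. The two formal charges stand on neighbouring nitrogens and cancel, so the molecule is neutral overall. The ends of the chain are O4 and C1, so joining them closes a ring. C5-O4 drops to a single bond. N3-C5 rises to a double bond. C1-N6 drops from a triple to a double bond. The nitrogen-nitrogen bond is single on both sides, and no atom enters or leaves: six carbons, two nitrogens and one oxygen stand on each side of the arrow. The product `C[c:5]1[n:3][n:6][c:1](C(C)C)[o:4]1` is an uncharged five-membered ring of C1, O4, C5, N3 and N6, in which C1 now bears O4 beside the isopropyl group. Both barriers are electronic energies in the gas phase, counted from the reactant at its lowest located minimum, on geometries from B3LYP-D3(BJ)/def2-SVP. 6.6 kcal/mol at B3LYP/def2-SVP, 5.6 kcal/mol at B3LYP-D3(BJ)/def2-SVP: this step's barrier moves by -1.0 kcal/mol between the two. That move has a median of -1.1 kcal/mol in its class (97 steps computed alike) and runs from -1.2 kcal/mol to -0.8 kcal/mol in eight of ten: this step lies inside that span. For a next step of this class computed alike: add the class's median to the barrier at B3LYP/def2-SVP and allow for 0.3 kcal/mol: in eight of ten or more of these steps the sum lay that near the barrier at B3LYP-D3(BJ)/def2-SVP. For this step the sum is 5.5 kcal/mol and the barrier at B3LYP-D3(BJ)/def2-SVP 5.6 kcal/mol: 0.1 kcal/mol apart, within the allowance; with nothing added the two barriers lie 1.0 kcal/mol apart; this step is one of the 97 steps counted.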